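`O=C(C(F)(F)F)/[CH:1]=[S+:8]/[O-:5].COC(=O)C[C:2]#[CH:6]`

What does trading a cyanomethyl group on C1 for a trifluoroacetyl group do to this ring closure?

Trifluoroacetyl member as drawn: `O=C(C(F)(F)F)/[CH:1]=[S+:8]/[O-:5].COC(=O)C[C:2]#[CH:6]>>COC(=O)C[C:2]1=[CH:6][O:5][S:8][C@@H:1]1C(=O)C(F)(F)F`. The cyanomethyl member starts from `N#CC/C=[S+]/[O-]` and meets the same partner, `C#CCC(=O)OC`.

Reading the drawing: S8 carries a formal positive charge, O5 a formal negative one, and C1 is double-bonded to S8. C2 and C6 are the two ends of the triple bond. Two bonds form, C1-C2 and O5-C6, and a ring of five atoms closes through C1, C2, C6, O5 and S8. C1-S8 drops to a single bond, and C2-C6 to a double bond. The group that varies stands directly on C1, an atom that gains a bond; in one member C1 holds a carbonyl carbon, in the other a methylene carbon bearing the cyano group.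

Open points: how high is the barrier in each member? Which new bond has come further at the transition state? What charge sits on each reacting atom, and where does the step end?

Energy convention, for later me: unless the sentence names something else, read every energy as electronic energy at ωB97M-V/def2-TZVP on geometries from B3LYP-D3(BJ)/def2-SVP in the gas phase and every barrier as measured from the separated molecules. As for the barrier, from the cyanomethyl member to the trifluoroacetyl member the barrier in electronic energy above the separated molecules at ωB97M-V/def2-TZVP//B3LYP-D3(BJ)/def2-SVP in the gas phase goes up by 1.5 kcal/mol, from 18.9 kcal/mol to 20.4 kcal/mol.

Now the transition states. In both, the reacting atoms form a ring of five atoms, and in the trifluoroacetyl member the carbonyl group on C1 is s-trans, its oxygen on the side of its bond to C1 away from the double bond C1-S8. For what comes next, the bond orders are of Wiberg's kind, in the IAO basis and the charges are IAO charges, at B3LYP-D3(BJ)/def2-SVP. The group stands on C1, and C1-C2 is the bond to look at, then O5-C6. O5-C6 and C1-C2 are about equally far along at the transition state of the trifluoroacetyl member, and C1-C2 and O5-C6 are about equally far along at the transition state of the cyanomethyl member. The transition state is early in both members, and the two members are about the same in the share of its change in bond order that C1-C2 has made, the share of its change in bond order that O5-C6 has made and the charge on C6, all at the transition state.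

On to the charges at C1 and C2. The charge on C1 at the transition state of the trifluoroacetyl member, -0.35 e, is more negative than that at the transition state of the cyanomethyl member, -0.29 e. At C2, the charge on C2 at the transition state of the trifluoroacetyl member, -0.04 e, is more positive than that at the transition state of the cyanomethyl member, -0.08 e.

Where the step ends: the reaction energy in electronic energy between the separate, relaxed molecules of the two sides at ωB97M-V/def2-TZVP//B3LYP-D3(BJ)/def2-SVP in the gas phase for the trifluoroacetyl member, -55.2 kcal/mol, is higher than that for the cyanomethyl member, -58.7 kcal/mol. With the energy method of the geometries, the barrier in electronic energy above the separated molecules at B3LYP-D3(BJ)/def2-SVP in the gas phase for the cyanomethyl member, 7.3 kcal/mol, and that for the trifluoroacetyl member, 7.4 kcal/mol, are about the same.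

Back to the reacting atoms: at O5, the charge on O5 at the transition state of the trifluoroacetyl member, -0.63 e, is more positive than that at the transition state of the cyanomethyl member, -0.67 e.

Does the barrier go along with the charge on O5 here?

In this pair the lower barrier in electronic energy above the separated molecules at ωB97M-V/def2-TZVP//B3LYP-D3(BJ)/def2-SVP in the gas phase goes with the more negative charge on O5 at the transition state.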